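Question: how can the barrier of the rearrangement `N[C:6]1=[C:3](N)C[N:1](N)[C:9](=O)N1>>N[C@@:6]1([C@@:3]2(N)C[N:1]2N)N[C:9]1=O` be estimated from related reactions, and what does the calculation of the case itself find?

Start with the drawings. The reactant `N[C:3]1=[C:6](N)N[C:9](=O)[N:1](N)C1` is a six-membered ring in which N1 is bonded to the carbon C9 that bears the oxygen, and in which C6 and C3 are joined by a double bond. In the product `N[N:1]1C[C@:3]1(N)[C@:6]1(N)N[C:9]1=O` two small rings stand side by side, a three-membered one that holds N1 and C3 and another three-membered one that holds C6 and C9. To get from one drawing to the other, C9-C6 forms, N1-C3 forms, N1-C9 breaks, and C6-C3 drops to a single bond. The four reacting atoms N1, C9, C6 and C3 make up a ring of four atoms at the transition state. Which other reactions change the same bonds, and what do they offer as a starting value?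

The class is defined by the bonds that form, break and change their bond order (C9-C6 and N1-C3 form, N1-C9 breaks, and C6-C3 changes its bond order), by one reactant molecule and by the RGD1 data set, computed anew at B3LYP-D3(BJ)/def2-SVP; nothing else is shared by rule. The numbers of the class are counted over the 32 reactions of this class from the RGD1 data set that we have computed anew, each with a path of our own that joins its two ends.

Geometry comes next. How long are the three bonds at the saddle points of the class? The two forming bonds have a median C9-C6 length of 1.62 Å at the transition states of the class and a median N1-C3 length of 1.89 Å, and for the second of them there is also a 90th-percentile N1-C3 length of 2.05 Å. The breaking bond has a median N1-C9 length of 1.64 Å. How do these values carry over to the present case? For the carbon-carbon bond, the class card's estimate of 1.62 Å for C9-C6 at the transition state, made without this reaction, came out 0.13 Å too long. For the new bond to nitrogen, the class card's estimate of 1.89 Å for N1-C3 at the transition state, made without this reaction, came out 0.20 Å too short. For the bond that opens the six-membered ring, the class card's estimate of 1.61 Å for N1-C9 at the transition state, made without this reaction, came out 0.53 Å too short. The optimised saddle point of this reaction itself has lengths of 1.49 Å for C9-C6 and 2.09 Å for N1-C3 and 2.14 Å for N1-C9 at the transition state. Of the two bonds to N1, N1-C3 at the transition state, 2.09 Å, is shorter than N1-C9, 2.14 Å.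

Lengths alone do not say how far a bond has changed, and for that a measure is needed: by bond order is meant the Wiberg bond order in the IAO basis, at B3LYP-D3(BJ)/def2-SVP. Which of the three bonds has come furthest? By this measure, at the transition state, N1-C9 is less advanced than C9-C6, and at the transition state, N1-C9 is further along than N1-C3. As to where on the path this geometry lies, the saddle point is late.

Now the energies, with their convention stated once: barriers are counted from the minimum at the reactant end of the path; unless something else is named they are given in electronic energy, in the gas phase, at ωB97M-V/def2-TZVP//B3LYP-D3(BJ)/def2-SVP. The anchor is a median barrier of the class of 79.4 kcal/mol in electronic energy above the minimum at the reactant end of the path. How high does the card place this particular reaction? In the outcome, the class card's estimate of 79.3 kcal/mol for the barrier in electronic energy above the minimum at the reactant end of the path at ωB97M-V/def2-TZVP//B3LYP-D3(BJ)/def2-SVP in the gas phase, made without this reaction, came out 18.1 kcal/mol too low. How good is such a value over the counted reactions? The test of the card gives a mean absolute error of 11.9 kcal/mol for the card's own estimate of the barrier in electronic energy (the median of the other members), each member left out in turn, and for 16% of the members the left-out estimate lies within two kcal/mol of the calculated barrier. What does the rearrangement cost between its two end points? The computed path yields a reaction energy of 65.4 kcal/mol in electronic energy between the minima at the two ends of the path at ωB97M-V/def2-TZVP//B3LYP-D3(BJ)/def2-SVP in the gas phase. The answer for the case itself is a 97.4 kcal/mol barrier in electronic energy above the minimum at the reactant end of the path at ωB97M-V/def2-TZVP//B3LYP-D3(BJ)/def2-SVP in the gas phase.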